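`COC(=O)c1ccc(/[CH:2]=[CH:8]/[CH2:1][Se@:9](C)=[O:4])cc1`

The bond to be made is C2-O4 and the bond to be broken is C1-Se9 in `COC(=O)c1ccc(/[CH:2]=[CH:8]/[CH2:1][Se@:9](C)=[O:4])cc1>>COC(=O)c1ccc([C@@H:2]([CH:8]=[CH2:1])[O:4][Se:9]C)cc1`. The step drawn here, read from left to right, is a [2,3]-sigmatropic rearrangement of an allylic sulfoxide or selenoxide (the Mislow-Evans type). The reactant is built on a benzene ring with two groups para to each other: a methyl ester group and an unsaturated chain that carries selenium. The chain starts at C2, a carbon that bears one hydrogen and the ring and is joined to C8 by a trans double bond. C8 bears one hydrogen and is bonded to the methylene carbon C1, and C1 is bonded to Se9. Selenium bears three groups: C1, a methyl group and O4, drawn with a double bond to Se9, and it is a stereocentre as drawn. The atoms O4, Se9, C1, C8 and C2 make an open chain, and C2-O4 joins its two ends. At the saddle point these reacting atoms form a ring of five atoms. The C8-C1 bond rises to a double bond, while the C2-C8 and Se9-O4 bonds each drop to a single bond. In the product, C2 is a new stereocentre bearing hydrogen, the ring, O4 and a vinyl group with C1 as its methylene end, and O4 links C2 to Se9, which bears the methyl group. Barriers from the reactant at its lowest located minimum, in electronic energy, in the gas phase, on geometries optimised at B3LYP-D3(BJ)/def2-SVP. At B3LYP-D3(BJ)/def2-SVP this step's barrier is 9.1 kcal/mol, at ωB97M-V/def2-TZVP 18.1 kcal/mol: a move by +9.0 kcal/mol. For that change the class's median is +12.1 kcal/mol over 115 steps computed alike; eight of ten lie between +7.4 kcal/mol and +13.5 kcal/mol; this step lies inside that span. For a next step computed alike expect the barrier at ωB97M-V/def2-TZVP within 4.7 kcal/mol of its barrier at B3LYP-D3(BJ)/def2-SVP plus the class's median: the sum lay that near in eight of ten or more of the steps counted. Taken as it is, this step's barrier at B3LYP-D3(BJ)/def2-SVP misses the one at ωB97M-V/def2-TZVP by 9.0 kcal/mol; once the median is added the distance is 3.1 kcal/mol (the sum: 21.2 kcal/mol): within the allowance. This step does not belong to the 115 steps counted.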